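Two bonds have to be made in `CC[C:2](C(=O)OC)=[N+:3]=[N-:9].C[C:6]#[C:5]Br>>CC[C@@:2]1(C(=O)OC)[N:3]=[N:9][C:6](C)=[C:5]1Br`: C2-C5 and N9-C6. As drawn, from left to right, this step is a 1,3-dipolar cycloaddition of a diazo compound to an alkyne. Nothing has to be broken outright, and every atom stays attached to the neighbours it has in the reactants; C2-N3 drops to a single bond and C5-C6 drops to a double bond. In the diazo compound `CC[C:2](=[N+:3]=[N-:9])C(=O)OC`, C2 bears an ethyl group and a methyl ester group, attached through the carbonyl carbon of the ester, and is double-bonded to N3. N3 carries a formal positive charge and is double-bonded in turn to N9, which carries a formal negative charge and bears no substituent. C2, N3 and N9 thus make up a chain of three atoms. The alkyne `C[C:6]#[C:5]Br` has two different ends: C6 bears a methyl group, C5 bears a bromine atom, and a triple bond joins the two carbons. The ends of the chain meet the ends of the triple bond, C2 bonding to the bromine-bearing C5 and N9 bonding to the methyl-bearing C6. Of the two ways to join these ends, the one drawn places the bromine atom next to C2. The new ring in `CC[C@@:2]1(C(=O)OC)[N:3]=[N:9][C:6](C)=[C:5]1Br` has five atoms, C2, N3, N9, C6 and C5, and carries no formal charges. C2 now bears four different substituents, the ethyl group, the ester group, N3 and C5, and is drawn with one defined configuration. A double bond joins N3 to N9, and another joins C5, with its bromine atom, to C6, with its methyl group. Geometries from B3LYP-D3(BJ)/def2-SVP; on them electronic energies in the gas phase, barriers from the separated molecules. 22.9 kcal/mol at B3LYP/def2-SVP, 13.5 kcal/mol at B3LYP-D3(BJ)/def2-SVP: this step's barrier moves by -9.4 kcal/mol between the two. In its class, 226 steps computed alike, the same change comes to -7.9 kcal/mol in the median and to between -9.7 kcal/mol and -6.2 kcal/mol in eight of ten: this step lies inside that span. The barrier at B3LYP/def2-SVP with the class's median added came within 1.8 kcal/mol of the barrier at B3LYP-D3(BJ)/def2-SVP in eight of ten or more of these steps: allow for as much on a next step of the class. Held against this step: the sum, 15.0 kcal/mol, lies 1.5 kcal/mol from the barrier at B3LYP-D3(BJ)/def2-SVP, 13.5 kcal/mol: inside the allowance.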